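How far does the barrier of this step differ from one level of theory to another?

Look at the reaction as drawn: `C[N:9]=[N+:1]=[N-:4].CCOC(=O)C[C:3]#[CH:6]>>CCOC(=O)C[c:3]1[n:4][n:1][n:9](C)[cH:6]1`. On the azide, N9 carries the methyl group, N1 stands in the middle of the nitrogen chain, and N4 is the terminal nitrogen. On the alkyne, C6 is the end carbon and carries a hydrogen, while C3 carries the methylene group that leads on to the ethyl ester. As drawn, from left to right, this step is a 1,3-dipolar cycloaddition of an azide to an alkyne.

In the product, N9 is bonded to C6 and N4 to C3, so a ring of five atoms closes, with the methyl group on N9 and the methylene group on C3. Two bonds form, N9-C6 and N4-C3. At the saddle point the reacting atoms form a ring of five atoms.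

That saddle point and the minima on both sides were optimised at B3LYP-D3(BJ)/def2-SVP, and every other level here is a single point on those geometries. So what does a new basis set do to the barrier? What does a second functional do? And what becomes of the reaction energy at each level?

Unless the sentence names something else, read every energy as electronic energy at B3LYP-D3(BJ)/def2-SVP in the gas phase and every barrier as measured from the separated molecules.

Begin by keeping the functional and swapping the basis set: in that case, going from B3LYP-D3(BJ)/def2-SVP to B3LYP-D3(BJ)/6-31G(d)//B3LYP-D3(BJ)/def2-SVP, in electronic energy in the gas phase, moves the barrier, counted from the separated molecules, by 0.9 kcal/mol: the two values count as about the same. Now bring in the second functional: going from B3LYP-D3(BJ)/def2-SVP to ωB97X-D/def2-SVP//B3LYP-D3(BJ)/def2-SVP, in electronic energy in the gas phase, raises the barrier, counted from the separated molecules, by 3.9 kcal/mol. The last case pairs that second functional with another basis set: going from B3LYP-D3(BJ)/def2-SVP to ωB97X-D/6-311+G(d,p)//B3LYP-D3(BJ)/def2-SVP, in electronic energy in the gas phase, raises the barrier, counted from the separated molecules, by 5.3 kcal/mol.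

How high, then, is each barrier? The geometry's own level gives a barrier of 14.1 kcal/mol in electronic energy above the separated molecules at B3LYP-D3(BJ)/def2-SVP in the gas phase. The swapped basis set gives a barrier of 13.2 kcal/mol in electronic energy above the separated molecules at B3LYP-D3(BJ)/6-31G(d)//B3LYP-D3(BJ)/def2-SVP in the gas phase. With the second functional the calculation arrives at a barrier of 18.0 kcal/mol in electronic energy above the separated molecules at ωB97X-D/def2-SVP//B3LYP-D3(BJ)/def2-SVP in the gas phase. The last of the four levels yields a barrier of 19.4 kcal/mol in electronic energy above the separated molecules at ωB97X-D/6-311+G(d,p)//B3LYP-D3(BJ)/def2-SVP in the gas phase.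

Now look at the two ends of the path, from the azide and the alkyne to the product. The geometry's own level has a reaction energy that comes to -78.3 kcal/mol in electronic energy between the separate, relaxed molecules of the two sides at B3LYP-D3(BJ)/def2-SVP in the gas phase. Its partner in the same order of levels shows a reaction energy that comes to -79.5 kcal/mol in electronic energy between the separate, relaxed molecules of the two sides at B3LYP-D3(BJ)/6-31G(d)//B3LYP-D3(BJ)/def2-SVP in the gas phase. The second functional brings a reaction energy that comes to -85.2 kcal/mol in electronic energy between the separate, relaxed molecules of the two sides at ωB97X-D/def2-SVP//B3LYP-D3(BJ)/def2-SVP in the gas phase. The final entry is a reaction energy that comes to -79.2 kcal/mol in electronic energy between the separate, relaxed molecules of the two sides at ωB97X-D/6-311+G(d,p)//B3LYP-D3(BJ)/def2-SVP in the gas phase.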